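Start with what the drawing alone can settle. The reaction is `Fc1cc(F)cc([CH2:9][OH:5])c1.C[N:4]=[CH2:2]>>Fc1cc(F)cc([CH:9]=[O:5])c1.C[NH:4][CH3:2]`. The second member starts from the alcohol `C1CC1[CH2:9][OH:5]` and meets the same partner, `C[N:4]=[CH2:2]`. C9 bears O5, H9, a second hydrogen and the group that varies: a 3,5-difluorophenyl ring in one member, a cyclopropyl ring in the other. The change sits directly on an atom that loses a bond. Which bonds must change? H9-C9 and O5-H5 break, H9-C2 and H5-N4 form, C9-O5 rises to a double bond and C2-N4 drops to a single bond.

What should one group on C9 do to all this? The forecaster reasoned that C9 would carry a developing positive charge in the transition state. It reasoned that groups pushing density toward C9 should stabilise that state. The forecaster thought the cyclopropyl ring would donate to the emerging empty orbital at C9. It expected the two fluorines to withdraw density from C9 and to leave the aryl group the weaker stabiliser. The forecaster concluded that the cyclopropyl member would have the lower barrier. It also guessed a size for the gap.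

The level is ωB97M-V/def2-TZVP//B3LYP-D3(BJ)/def2-SVP in the gas phase, the energies are given in electronic energy and a barrier is counted from the separated molecules, unless something else is named. The blind forecast that the cyclopropyl member would have the lower barrier does not hold: the barrier in electronic energy above the separated molecules at ωB97M-V/def2-TZVP//B3LYP-D3(BJ)/def2-SVP in the gas phase for the 3,5-difluorophenyl member, 26.2 kcal/mol, is lower than that for the cyclopropyl member, 29.1 kcal/mol. On the size of the difference, the blind forecast of 2.0 kcal/mol for the gap by which the cyclopropyl member would lie below the other, both barriers taken in electronic energy above the separated molecules at ωB97M-V/def2-TZVP//B3LYP-D3(BJ)/def2-SVP in the gas phase, came out 4.9 kcal/mol too large.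

What is the difference itself, counted from one member to the other? The barrier in electronic energy above the separated molecules at ωB97M-V/def2-TZVP//B3LYP-D3(BJ)/def2-SVP in the gas phase of the cyclopropyl member lies 2.9 kcal/mol above that of the 3,5-difluorophenyl member.

What do the bonds look like at the saddle point? Bond orders need a convention: bond orders are Wiberg bond orders in the IAO basis, at B3LYP-D3(BJ)/def2-SVP. Where on the path does the saddle point stand? The transition state is central in both members.

The group sits on C9, and the bond that breaks there is H9-C9, with H9-C2 on the other side of the same hydrogen. The next thing to know is how long each of the four bonds is. The calculation has lengths of 1.55 Å for H9-C2 and 1.16 Å for H5-N4 and 1.27 Å for H9-C9 and 1.34 Å for O5-H5 at the transition state of the 3,5-difluorophenyl member. Beside these stand lengths of 1.53 Å for H9-C2 and 1.18 Å for H5-N4 and 1.27 Å for H9-C9 and 1.31 Å for O5-H5 at the transition state of the cyclopropyl member. Can any of that be read as an effect of the group? The two members are about the same in the H9-C2 distance, the H5-N4 distance, the H9-C9 distance, the share of its change in bond order that H9-C2 has made, the share of its change in bond order that H5-N4 has made, the share of its change in bond order that H9-C9 has made and the share of its change in bond order that O5-H5 has made, all at the transition state. That comparison names three distances, and the O5-H5 distance is absent from it.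

How do the bonds rank inside each member? Take H9 in the 3,5-difluorophenyl member: H9-C9 and H9-C2 are about equally far along at the transition state of the 3,5-difluorophenyl member. Then the hydrogen on O5: O5-H5 and H5-N4 are about equally far along at the transition state of the 3,5-difluorophenyl member. Across the two hydrogens, at the transition state of the 3,5-difluorophenyl member, H9-C9 is less advanced than O5-H5.

The same questions go to the cyclopropyl member. For H9, at the transition state of the cyclopropyl member, H9-C9 and H9-C2 are about equally far along. For the hydrogen on O5, at the transition state of the cyclopropyl member, O5-H5 and H5-N4 are about equally far along. Across the two hydrogens, at the transition state of the cyclopropyl member, H9-C9 is less advanced than O5-H5.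

Where does the step end? The reaction energy in electronic energy between the separate, relaxed molecules of the two sides at ωB97M-V/def2-TZVP//B3LYP-D3(BJ)/def2-SVP in the gas phase for the 3,5-difluorophenyl member, -8.7 kcal/mol, is higher than that for the cyclopropyl member, -9.9 kcal/mol.

What do the two barriers look like at the level of the geometries? The barrier in electronic energy above the separated molecules at B3LYP-D3(BJ)/def2-SVP in the gas phase for the 3,5-difluorophenyl member, 15.4 kcal/mol, is lower than that for the cyclopropyl member, 18.5 kcal/mol.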